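Read the groups off the drawing: `CC(=O)O[C:9]1=[CH:7][CH:2]=[CH:5][C@@:4]1(C)[CH:1]=O>>CC(=O)O[C@:9]1([CH:1]=O)[CH:7]=[CH:2][CH:5]=[C:4]1C`.

As drawn, from left to right, this step is a [1,5]-sigmatropic shift of an acyl group around a cyclopentadiene ring.

In the reactant, C4 is the one ring carbon with four single bonds, and it carries a methyl group and a formyl group, whose carbon is C1. Right next to it in the ring stands C9, which carries an acetoxy group through the ester oxygen. The ring has five carbons, C4, C5, C2, C7 and C9, and its two double bonds are C9-C7 and C2-C5. C7, C2 and C5 each carry one hydrogen and no other group. The formyl group is the acyl group of the class: C1 holds its hydrogen and its double bond to oxygen on both sides of the arrow. The atoms whose bonds change are C1 and the five ring carbons. The acetoxy group and the methyl group keep their own bonds, the ester oxygen on C9 and the methyl carbon on C4.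

One bond breaks and one forms. C1-C4 breaks and C1-C9 forms, so the formyl group changes its ring carbon from C4 to its neighbour C9, the carbon with the acetoxy group. The double bonds of the ring change places in the same step: C9-C7 drops to a single bond, C2-C5 drops to a single bond, C7-C2 rises to a double bond and C4-C5 rises to a double bond.

What is new in the product is a ring carbon, C9, that bears the acetoxy group and the formyl group on four single bonds, with a defined configuration as drawn, while C4 is now a double-bonded ring carbon that bears the methyl group alone.

Both barriers count from the reactant at its lowest located minimum, at B3LYP-D3(BJ)/def2-SVP, with geometries and harmonic frequencies of that level, as an ideal gas at 298.15 K and 1 atm; in this class one molecule passes through the saddle point. A Gibbs free energy of activation adds to the electronic barrier the changes in zero-point energy, thermal enthalpy and, times minus the temperature, entropy. 15.4 kcal/mol in electronic energy, 15.4 kcal/mol in free energy: a correction of 0.0 kcal/mol. 145 reactions of the class are counted: their median correction is -0.6 kcal/mol, and four of five run from -1.4 kcal/mol to +0.1 kcal/mol; here it lies inside that range. Among these reactions a correction of -0.6 kcal/mol brought the electronic barrier to the one in free energy, within a margin of 0.8 kcal/mol, in at least four cases in five. Here: 15.4 kcal/mol less 0.6 kcal/mol leaves 14.8 kcal/mol, against 15.4 kcal/mol computed: 0.6 kcal/mol apart, inside the margin.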